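The reaction drawn as `C#CC[CH2:2][NH:1][CH:9]=O>>[H]/[N:1]=[CH:2]\CC#C.O=[CH2:9]` starts from a formamide with an open chain: a formyl group sits on N1, and the methylene carbon C2 stands next to N1. A carbon-hydrogen bond forms, a carbon-hydrogen bond breaks, a carbon-nitrogen bond breaks and a carbon-nitrogen single bond becomes a double bond: this pattern the step shares with the other members of its class, steps that start from one molecule, all from two public data sets, all recomputed at one level. The class takes in which changing bonds share an atom and leaves out all else in a structure; in size the members go up to 10 non-hydrogen atoms. N1 also bears one hydrogen. The formyl carbon C9 bears the carbonyl oxygen and one hydrogen. C2 bears H2, a second hydrogen and a further methylene carbon, and that methylene carbon carries a terminal alkyne, a carbon-carbon triple bond that ends in one hydrogen. On the hydrogen side, C2-H2 breaks and C9-H2 forms. On the nitrogen side, C9-N1 breaks, which detaches the formyl carbon from the chain. The reacting atoms C2, H2, C9 and N1 form a ring of four atoms at the saddle point. Two molecules result. One is formaldehyde, `[CH2:9]=O`, where C9 now bears the oxygen, the former H2 and its original hydrogen. The other is an imine, `[H]/[N:1]=[CH:2]\CC#C`, where N1-C2 rises to a double bond, N1 now bears one hydrogen and C2 bears one hydrogen and the methylene carbon that leads to the alkyne. In this class one molecule passes through the saddle point; level, geometries and harmonic frequencies: B3LYP-D3(BJ)/def2-SVP; an ideal gas, 298.15 K, 1 atm; barriers count from the minimum at the reactant end of the path. Three terms lead from the electronic barrier to the free energy of activation: zero-point energy, thermal enthalpy, and minus the temperature times the entropy, each as a change. In electronic energy the barrier is 88.7 kcal/mol, in free energy 84.9 kcal/mol: this step's correction comes to -3.8 kcal/mol. 83 steps counted for the class: a median correction of -3.5 kcal/mol, four in five between -5.1 kcal/mol and -2.4 kcal/mol; this step's correction lies inside that range. Taking 3.5 kcal/mol off the electronic barrier of each of these steps gave the one in free energy to within 1.6 kcal/mol in at least four cases in five: the margin to keep. On this step the rule predicts 85.2 kcal/mol, the calculation finds 84.9 kcal/mol, 0.3 kcal/mol away, inside the margin.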